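Bonds to account for in `CC(C)[C:6](=[CH2:8])[CH2:4][O:7][S@:2](C)=O>>CC(C)[C:6]([CH2:8][S@@:2](C)(=O)=[O:7])=[CH2:4]`: C8-S2 has to be made and C4-O7 has to be broken. The step drawn here, read from left to right, is a [2,3] rearrangement of an allyl sulfinate to an allyl sulfone. The reactant is the allyl sulfinate `[CH2:8]=[C:6]([CH2:4][O:7][S@:2](C)=O)C(C)C`. C6 is the inner alkene carbon: it carries the isopropyl group, a double bond to the terminal methylene C8, and a single bond to the methylene C4. C4 is tied through O7 to S2. S2 carries O7, a methyl group and a further oxygen joined by a double bond, and it is drawn as a stereocentre. The reacting atoms are S2, O7, C4, C6 and C8, and at the saddle point they form a ring of five atoms. In the same step, C6-C4 rises to a double bond, C8-C6 drops to a single bond, and O7-S2 rises to a double bond. What is new in the product `[CH2:4]=[C:6]([CH2:8][S:2](C)(=O)=[O:7])C(C)C`: C4 is now the terminal methylene of the alkene, C8 is a methylene bonded to sulfur, and S2 bears two oxygens by double bonds, making it the sulfone centre. Barriers from the reactant at its lowest located minimum, in electronic energy, in the gas phase, on geometries optimised at B3LYP-D3(BJ)/def2-SVP. At B3LYP-D3(BJ)/def2-SVP this step's barrier is 34.9 kcal/mol, at ωB97M-V/def2-TZVP 36.6 kcal/mol: a move by +1.7 kcal/mol. The class's own record, 38 steps computed alike: a median move of +0.7 kcal/mol, eight of ten from -0.4 kcal/mol to +1.3 kcal/mol: this step lies over the upper end of that span. The class moves by +0.7 kcal/mol in the median, by less than its allowance; on a single step the median may help or not; for a next step computed alike expect the barrier at ωB97M-V/def2-TZVP within 1.1 kcal/mol of its barrier at B3LYP-D3(BJ)/def2-SVP plus the class's median: it held in eight of ten or more of these steps. On this step itself the barrier at B3LYP-D3(BJ)/def2-SVP lies 1.7 kcal/mol from the one at ωB97M-V/def2-TZVP; the median added brings it to 35.6 kcal/mol, 1.0 kcal/mol away: within the allowance; the allowance is the greater distance from the median to an end of the span, so a step past the end nearer the median may still lie within it. The 38 steps counted include this step.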